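`c1ccc([N+:4](=[CH2:3])[O-:8])cc1.CC/[CH:1]=[CH:2]/C=O>>CC[C@@H:1]1[CH2:3][N:4](c2ccccc2)[O:8][C@H:2]1C=O`

`C1CC1[N+:4](=[CH2:3])[O-:8].CC/[CH:1]=[CH:2]/C=O>>CC[C@H:1]1[CH2:3][N:4](C2CC2)[O:8][C@@H:2]1C=O`

The pair shown is made of two reactions of a single class: from left to right as drawn, a 1,3-dipolar cycloaddition of a nitrone to an alkene each time.

The phenyl member and the cyclopropyl member share one partner, the alkene with its double bond between C1 and C2, an ethyl group on C1 and a formyl group on C2. They also share the core of the nitrone: a methylene carbon, C3, double-bonded to a positively charged N4, which also carries a negatively charged O8. In each member the left-hand side holds these two separate molecules, the nitrone and the alkene. The right-hand side holds one molecule, built around a saturated ring of five atoms that runs C1, C3, N4, O8, C2 and back to C1.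

Set the two sides against each other and the new bonds are plain to see: C3-C1 forms and O8-C2 forms. C3-N4 drops to a single bond, and C1-C2 drops to a single bond. The formal charges on N4 and O8 are gone on the right-hand side.

One group is changed: the phenyl member has a phenyl ring on N4, and the cyclopropyl member has a cyclopropyl ring on N4. This group sits directly on an atom whose bonds change. On the left-hand side it stands on the charged nitrogen of the nitrone, and on the right-hand side on the ring nitrogen, between C3 and O8.

For both members the reaction energy is taken between the separate, relaxed molecules of the two sides, right-hand side less left-hand side; the reaction energies compared are electronic ones, from the single level B3LYP-D3(BJ)/def2-SVP; the four numbers rest on the structures optimised in the gas phase; reaction energies are ranked with their signs, the more negative being the lower, and not ranked at 1.0 kcal/mol or less apart.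

In the gas phase the phenyl member shows a reaction energy of -31.3 kcal/mol, the cyclopropyl member one of -26.1 kcal/mol: a difference of 5.2 kcal/mol, and the phenyl member lies lower.

In a conductor-like polarizable continuum model of acetonitrile, -26.5 kcal/mol is computed as the reaction energy of the phenyl member, -21.9 kcal/mol as that of the cyclopropyl member; the difference comes to 4.6 kcal/mol, and the lower value belongs to the phenyl member.

Subtracting the phenyl member's reaction energy from the cyclopropyl member's gives the energy of a formal exchange: the cyclopropyl member's reaction forwards, the phenyl member's backwards.

Putting the conductor-like model of acetonitrile in place of the gas phase shifts the phenyl member's reaction energy by +4.8 kcal/mol and the cyclopropyl member's by +4.2 kcal/mol: the difference goes from +5.2 kcal/mol to +4.6 kcal/mol, a change of 0.6 kcal/mol.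

The count for this class covers 286 pairs built from 353 reactions: signs aside, the median is 3.9 kcal/mol for a reaction energy's shift and 0.7 kcal/mol for a difference's change, and 1.4 kcal/mol bounds the change in eight pairs out of ten; ranking is possible in the gas phase for 195 pairs: in the conductor-like model of acetonitrile the ranking comes out the same in 161, opposite in none, too close to call in 34; this pair was itself counted.

If a further pair from the class is to be judged, the difference in the conductor-like model of acetonitrile can be put equal to the one in the gas phase, a rule that is off by 1.4 kcal/mol or less eight times out of ten; in 161 of the 195 ranked pairs the lower member stays the same; the 0.7 kcal/mol of a difference compares with 3.9 kcal/mol for a reaction energy on its own: at least double; the counts compare one setting with the other and give no verdict on the continuum model.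

Held against that rule, this pair's difference changes by 0.6 kcal/mol, within the rule's 1.4 kcal/mol; in the gas phase as in the conductor-like model of acetonitrile, the lower reaction energy belongs to the phenyl member.

How often such an estimate holds was counted on some computed cases of the class; for further cases it may hold less often.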